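Student: In `[H]/N=[CH:4]\[C:7](O)=[CH:1]/[N:3](C)O>>[H]/N=[CH:4]\[N:3](C)O.O[C:7]#[CH:1]`, which bonds have to be made and broken, and what does the barrier come to?

Tutor: N3-C4 has to form, while C7-C4 and N3-C1 have to break. The steps of one class all share one pattern of changing bonds between the same elements; in this step a carbon-nitrogen bond forms, a carbon-carbon bond breaks, a carbon-nitrogen bond breaks and a carbon-carbon double bond becomes a triple bond; the members are steps that start from one molecule, taken from a public data set and computed anew. The class takes in which changing bonds share an atom and leaves out all else in a structure; in size the members go up to 10 non-hydrogen atoms. The reactant is a single open chain. At one end stands C4, which carries a hydrogen and a double bond to an imine nitrogen with a hydrogen of its own, and a single bond joins C4 to C7. C7 carries a hydroxyl group and is double-bonded to C1. C1 carries a hydrogen and a single bond to N3, and N3 carries a methyl group and a hydroxyl group. At the saddle point N3, C4, C7 and C1 form a ring of four atoms. The chain comes apart into two molecules. In one of them, the new N3-C4 bond links C4, with its hydrogen and its imine nitrogen, to N3, with its methyl and hydroxyl groups. The other is a small alkyne: C7-C1 is now a triple bond, C7 bears the hydroxyl group and C1 bears the hydrogen. Barriers from the minimum at the reactant end of the path, in electronic energy, in the gas phase, on geometries optimised at B3LYP-D3(BJ)/def2-SVP. At B3LYP-D3(BJ)/def2-SVP this step's barrier is 84.9 kcal/mol, at ωB97M-V/def2-TZVP 87.0 kcal/mol: a move by +2.1 kcal/mol. In its class, 56 steps computed alike, the same change comes to +0.5 kcal/mol in the median and to between -3.4 kcal/mol and +5.5 kcal/mol in eight of ten: this step lies inside that span. The class's median move is small, +0.5 kcal/mol, so it is the allowance that counts; what carries over to a next step computed alike is the barrier at B3LYP-D3(BJ)/def2-SVP plus the class's median, with an allowance of 5.0 kcal/mol, as an estimate of the barrier at ωB97M-V/def2-TZVP: in the class itself that held for eight of ten or more of the steps. Taken as it is, this step's barrier at B3LYP-D3(BJ)/def2-SVP misses the one at ωB97M-V/def2-TZVP by 2.1 kcal/mol; with the median added the sum reads 85.4 kcal/mol and misses by 1.6 kcal/mol: within the allowance. The 56 steps counted include this step.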